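`O=[S@@:7](c1ccncc1)[O:6][CH2:8][CH:2]=[CH2:4]>>O=[S:7](c1ccncc1)([CH2:4][CH:2]=[CH2:8])=[O:6]`

`COc1cccc([S@@:7](=O)[O:6][CH2:8][CH:2]=[CH2:4])c1>>COc1cccc([S:7](=O)([CH2:4][CH:2]=[CH2:8])=[O:6])c1`

One class holds both reactions shown: taken from left to right as drawn, either one is a [2,3] rearrangement of an allyl sulfinate to an allyl sulfone.

Same in both members: the reacting atoms S7, O6, C8, C2 and C4, and each change among them. On the left-hand side stands the allyl sulfinate: S7 carries the aryl group, an unlabelled doubly bonded oxygen and a single bond to O6; O6 is bound to the methylene carbon C8, C8 to C2, and C2 is double-bonded to the terminal methylene C4. On the right-hand side stands the allyl sulfone: S7 carries the aryl group, the unlabelled oxygen, O6 and C4, and C8 is now the terminal methylene. The new bond is C4-S7. C8-O6 breaks. O6-S7 rises to a double bond, C2-C8 rises to a double bond, and C4-C2 drops to a single bond. The one changed group is the aryl ring on S7, on both sides of each reaction. It sits directly on an atom whose bonds change, joined through one ring carbon. In the 4-pyridyl member the ring nitrogen stands opposite that carbon, across the ring. In the 3-methoxyphenyl member the ring is all carbon, and the methoxy group stands on a ring carbon two ring bonds away from it, further off from S7.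

Either member's reaction energy is a difference between the reactant and the product, each at its lowest located minimum: right-hand side less left-hand side; two reaction energies within 1.0 kcal/mol of each other are too close to call; otherwise the more negative one is named as the lower; structures are not part of the comparison: reactants and products are those optimised at B3LYP-D3(BJ)/def2-SVP for both levels; neither the kind of energy nor the medium changes: each number is an electronic reaction energy in the gas phase.

For the reaction energy at B3LYP-D3(BJ)/def2-SVP the calculation returns 3.7 kcal/mol for the 4-pyridyl member and 1.4 kcal/mol for the 3-methoxyphenyl member; the two differ by 2.3 kcal/mol, with the 3-methoxyphenyl member the lower.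

The 4-pyridyl member's reaction energy at B3LYP-D3(BJ)/def2-TZVP amounts to -10.7 kcal/mol, the 3-methoxyphenyl member's to -12.3 kcal/mol; the two differ by 1.6 kcal/mol, with the 3-methoxyphenyl member the lower.

The difference, the 3-methoxyphenyl member's reaction energy less the 4-pyridyl member's, is itself a reaction energy: that of a formal exchange, the 3-methoxyphenyl member's reaction run forwards and the 4-pyridyl member's run backwards.

From B3LYP-D3(BJ)/def2-SVP to B3LYP-D3(BJ)/def2-TZVP, -14.4 kcal/mol is the shift of the 4-pyridyl member's reaction energy and -13.7 kcal/mol that of the 3-methoxyphenyl member's; the difference between the two changes by 0.7 kcal/mol, from -2.3 kcal/mol to -1.6 kcal/mol.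

For 97 pairs from 65 reactions of the class, this change of level shifts a reaction energy by 14.0 kcal/mol and the difference within a pair by 0.4 kcal/mol, median sizes; in eight pairs out of ten the difference changes by at most 0.8 kcal/mol; ranking is possible at B3LYP-D3(BJ)/def2-SVP for 62 pairs: at B3LYP-D3(BJ)/def2-TZVP the ranking comes out the same in 54, opposite in none, too close to call in 8; this pair is part of that count.

For a pair of the class that was not counted, no correction is applied: the difference at B3LYP-D3(BJ)/def2-SVP is taken over at B3LYP-D3(BJ)/def2-TZVP, and eight times out of ten that misses by 0.8 kcal/mol or less; of the 62 ranked pairs the ranking survives in 54; for a single reaction energy the median shift is 14.0 kcal/mol, two times the difference's 0.4 kcal/mol or more; agreement between the two settings is counted; the accuracy of either level is a separate matter.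

Carried over unchanged, this pair's difference would be off by 0.7 kcal/mol, within the 0.8 kcal/mol allowed; the ranking is the same both times: the 3-methoxyphenyl member lies lower at B3LYP-D3(BJ)/def2-SVP and at B3LYP-D3(BJ)/def2-TZVP.

How often such an estimate holds was counted on some computed cases of the class; for further cases it may hold less often.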